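On seeing `C=[C:7]=[CH:6][N:3]=[C:9]=O` drawn next to `C=[C:7]1[CH:6]2[C:9](=O)[N:3]12`, the forecaster thought of what the product asks of the skeleton. The drawing itself is plain enough. The reactant is an open chain, an allene joined through C6 to the nitrogen of an isocyanate group. In the product C6-C9 forms and N3-C7 forms, and two three-membered rings share the C6-N3 edge. C7 keeps its methylene group outside the ring and C9 keeps its oxygen.

The forecaster reasoned that such a small fused cage would lie well above the open chain in energy. It reasoned that giving up the cumulated double bonds of both ends should add to that cost. From this the forecaster concluded that the transition state would look like the product and would be late.

On the electronic side the forecaster judged that C9 should welcome an incoming carbon, but it thought that C6 would be a weak partner for it. The forecaster pictured N3 as a poor attacker on C7, so it expected no easier route through separated charges. It also argued that the two straight ends of the chain would have to bend sharply to bring the reacting atoms into contact. The forecaster expected the climb to be the kind that goes with building a tight cage from an open cumulene.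

For the distances the forecaster assumed that both new bonds should have come a good way at the top. It expected the N3-C7 contact, which it thought the reluctant one, to be the closer of the two at that point.

Now to the computed path. The reacting atoms C6, C7, N3 and C9 make up a ring of four atoms at the transition state. For the energies, what follows is electronic energy at ωB97M-V/def2-TZVP on geometries from B3LYP-D3(BJ)/def2-SVP in the gas phase wherever nothing else is named, with each barrier counted from the minimum at the reactant end of the path. The climb from the open chain comes out as a barrier of 63.8 kcal/mol in electronic energy above the minimum at the reactant end of the path at ωB97M-V/def2-TZVP//B3LYP-D3(BJ)/def2-SVP in the gas phase. The blind forecast of 55.0 kcal/mol for the barrier in electronic energy above the minimum at the reactant end of the path at ωB97M-V/def2-TZVP//B3LYP-D3(BJ)/def2-SVP in the gas phase was 8.8 kcal/mol too low. The cage at the other end is reached with a 37.9 kcal/mol reaction energy in electronic energy between the minima at the two ends of the path at ωB97M-V/def2-TZVP//B3LYP-D3(BJ)/def2-SVP in the gas phase.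

The geometry at the top is the next thing to look at. The optimised saddle point has C6-C9 at 1.58 Å at the transition state, against C6-C9 at 1.47 Å at the product end of the path. For this carbon-carbon contact, the blind forecast of 1.95 Å for C6-C9 at the transition state was 0.37 Å too long. The nitrogen side of the same structure shows N3-C7 at 2.04 Å, against N3-C7 at 1.42 Å at the product end of the path. The blind forecast of 1.85 Å for N3-C7 at the transition state was 0.19 Å too short.

How far has each bond come when counted by bond order? A word on the bookkeeping: the bond orders are of Wiberg's kind, in the IAO basis and the charges are IAO charges, at B3LYP-D3(BJ)/def2-SVP. By that count C6-C9 stands at 73% of its change in bond order at the transition state, while N3-C7 stands at 37% of its change in bond order. In the calculation on average the two forming bonds stand at 55% of their change in bond order. As to where the top sits along the path, the blind forecast that the transition state would be late does not hold: this is a central transition state.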